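`N#Cc1ccc([N:9]=[N+:7]=[N-:1])cc1.C[C:5]([N+](=O)[O-])=[CH2:8]`

Which bonds have to be made and broken among N1, N7, N9, C5 and C8 in `N#Cc1ccc([N:9]=[N+:7]=[N-:1])cc1.C[C:5]([N+](=O)[O-])=[CH2:8]>>C[C@@:5]1([N+](=O)[O-])[N:1]=[N:7][N:9](c2ccc(C#N)cc2)[CH2:8]1`?

The step drawn here, read from left to right, is a 1,3-dipolar cycloaddition of an azide to an alkene.

What are the two molecules on the left? The azide is a chain of three nitrogens, N9, N7 and N1, with N9 attached to a benzene ring. That ring carries a cyano group at the position para to N9. As drawn, N7 bears a formal positive charge and N1 a formal negative charge. In the alkene, C5 carries a methyl group and a nitro group, and C8 is a methylene end joined to C5 by a double bond.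

What stands on the right? A single molecule with a ring of five atoms: N1, N7, N9, C8 and C5. Neither N1 nor N7 bears a formal charge in it.

Which bonds are new, and which are gone? Two bonds form: N9-C8 and N1-C5. None breaks, and no atom leaves its partner. C8-C5 drops to a single bond, and N9-N7 drops to a single bond. N7-N1 is drawn as a double bond on both sides.

What sits at the reacting atoms in the product? C5 bears four different groups: the methyl group, the nitro group, N1 and C8. It is drawn with one defined configuration. N9 is bonded to three atoms: N7, C8 and a carbon of the benzene ring.

Electronic energies in the gas phase are used throughout; by reaction energy is meant the difference between the separate, relaxed molecules of the two sides; only the level of the energy changes: the geometries are those of B3LYP-D3(BJ)/def2-SVP.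

For this step the calculation gives a reaction energy of -27.0 kcal/mol at B3LYP-D3(BJ)/def2-SVP and of -20.4 kcal/mol at B3LYP-D3(BJ)/def2-TZVP; that is a shift of +6.6 kcal/mol.

Among the 636 steps counted for this class, the median shift is +6.8 kcal/mol and eight of ten fall between +6.1 kcal/mol and +8.1 kcal/mol; this step is among those counted and lies inside that span.

Given a further step of the class, the estimate of the reaction energy at B3LYP-D3(BJ)/def2-TZVP is the value at B3LYP-D3(BJ)/def2-SVP plus 6.8 kcal/mol, allowing 1.3 kcal/mol, as far as that span reaches from the median; what the margin covers is the shift's spread among the counted steps, not the error of either level.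

For this step the rule yields -27.0 kcal/mol plus 6.8 kcal/mol, that is -20.2 kcal/mol; the value computed at B3LYP-D3(BJ)/def2-TZVP is -20.4 kcal/mol, 0.2 kcal/mol away, inside the margin.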